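`CO[C:8](=[CH2:9])[O:7][CH2:5][C:6](c1ccncc1)=[CH2:2]`

Both reactions run along the same chain of six atoms, C9, C8, O7, C5, C6 and C2, with a methoxy group on C8 and a methylene end at C9 and at C2. The 4-pyridyl member is drawn as `CO[C:8](=[CH2:9])[O:7][CH2:5][C:6](c1ccncc1)=[CH2:2]>>CO[C:8]([CH2:9][CH2:2][C:6](c1ccncc1)=[CH2:5])=[O:7]` and the 3-fluorophenyl member as `CO[C:8](=[CH2:9])[O:7][CH2:5][C:6](c1cccc(F)c1)=[CH2:2]>>CO[C:8]([CH2:9][CH2:2][C:6](c1cccc(F)c1)=[CH2:5])=[O:7]`. In each, C9-C2 forms and O7-C5 breaks. C8-O7 rises to a double bond, as does C5-C6; C9-C8 drops to a single bond, as does C6-C2. The one change is the group on C6, a 4-pyridyl ring in one reaction and a 3-fluorophenyl ring in the other. C6 is bonded to C2, an end of the forming bond, and to C5, an end of the breaking bond: the group stands next to both. What does this one exchange do to the barrier? Does it touch the breaking bond, the forming bond, or both?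

The level is ωB97M-V/def2-TZVP//B3LYP-D3(BJ)/def2-SVP in the gas phase, the energies are given in electronic energy and a barrier is counted from the reactant at its lowest located minimum, unless something else is named. In the calculation, from the 4-pyridyl member to the 3-fluorophenyl member the barrier in electronic energy above the reactant at its lowest located minimum at ωB97M-V/def2-TZVP//B3LYP-D3(BJ)/def2-SVP in the gas phase goes down by 1.2 kcal/mol, from 23.9 kcal/mol to 22.7 kcal/mol. And at the level of the geometries? Computed there, the barrier in electronic energy above the reactant at its lowest located minimum at B3LYP-D3(BJ)/def2-SVP in the gas phase for the 4-pyridyl member, 20.5 kcal/mol, is higher than that for the 3-fluorophenyl member, 18.6 kcal/mol.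

At each saddle point the reacting atoms form a ring of six atoms in a chair. C5 is the neighbour of C6 on the breaking side. How long is O7-C5 at the two saddle points? O7-C5 at the transition state of the 4-pyridyl member, 1.77 Å, is shorter than that bond at the transition state of the 3-fluorophenyl member, 1.81 Å. C2 is the neighbour of C6 on the forming side. How long is C9-C2? C9-C2 at the transition state of the 3-fluorophenyl member, 2.39 Å, is longer than that bond at the transition state of the 4-pyridyl member, 2.33 Å.

Bond orders are Wiberg bond orders in the IAO basis and charges are IAO charges, at B3LYP-D3(BJ)/def2-SVP. Where does each saddle point stand on the path? The transition state is early in both members. And the charges on the reacting atoms? The two members are about the same in the charge on C9, the charge on O7, the charge on C5 and the charge on C2, all at the transition state. Over the whole step, the calculation finds that the reaction energy in electronic energy between the reactant and the product, each at its lowest located minimum at ωB97M-V/def2-TZVP//B3LYP-D3(BJ)/def2-SVP in the gas phase for the 4-pyridyl member, -37.2 kcal/mol, and that for the 3-fluorophenyl member, -37.0 kcal/mol, are about the same. Does the C9-C2 distance go along with the barrier here?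

In this pair the lower barrier in electronic energy above the reactant at its lowest located minimum at ωB97M-V/def2-TZVP//B3LYP-D3(BJ)/def2-SVP in the gas phase goes with the longer C9-C2 distance at the transition state.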